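`COC(=O)C[C@@:5]1([Br:2])[N:8]=[N:4]1`

Bonds to track: C5-N8 and C5-N4 have to break, and no new bond has to form, in `COC(=O)C[C@@:5]1([Br:2])[N:8]=[N:4]1>>COC(=O)C[C:5][Br:2].[N:8]#[N:4]`. The step drawn here, read from left to right, is a loss of dinitrogen from a diazirine to a carbene. On the left stands one molecule, a three-membered ring of C5, N8 and N4 with a double bond drawn between the two nitrogens. C5 is the ring's one carbon, and it carries a bromine, Br2, and a side chain: a methylene group leading to a methyl ester. On the right stand two molecules. One is the carbene, an open chain ending at C5, which is drawn with two bonds in place of four and with no hydrogen on it. The other is dinitrogen, made up of N8 and N4 alone, and N8-N4 rises to a triple bond. The ring is gone on this side, and the two nitrogens share no bond with any carbon. No formal charge is drawn on any atom on either side. The two reaction energies told here are taken between the separate, relaxed molecules of the two sides, as the product side's energy less the reactant side's; geometries, harmonic frequencies and energies are all computed at B3LYP-D3(BJ)/def2-SVP in the gas phase; in this class one molecule becomes two; free energies are for ideal gases at 298.15 K, each species at 1 atm. In electronic energy the reaction energy is 15.3 kcal/mol, in free energy 0.7 kcal/mol: this step's correction comes to -14.6 kcal/mol. The entropy term alone comes to -11.7 kcal/mol: two molecules move and turn freely where one did, and what was vibration is now free motion; beside the entropy term stands -2.9 kcal/mol of zero-point energy and thermal enthalpy. Leaving the class aside and counting all 8,144 computed steps in which one molecule becomes two, none larger than 24 non-hydrogen atoms, the median correction is -15.1 kcal/mol, four in five from -17.1 kcal/mol to -13.3 kcal/mol; without a class to go by, the estimate is the electronic reaction energy less 15.1 kcal/mol, give or take 2.0 kcal/mol. That margin comes from the steps counted, most of which lose a small molecule, and does not hold for every class: many steps that split a molecule take off about 18 kcal/mol. Narrowed to this class (107 counted steps) the median correction is -14.3 kcal/mol and four in five fall between -14.8 kcal/mol and -12.9 kcal/mol; this step's own correction lies inside that range. The reaction energy in free energy of a further step of this class is estimated by its electronic reaction energy less 14.3 kcal/mol, the margin being 1.4 kcal/mol, that range's farthest reach from its median; both margins are on the correction between the two kinds of energy, neither on the level's own error. On this step the coarser rule gives 0.2 kcal/mol against 0.7 kcal/mol computed: 0.5 kcal/mol apart, inside the coarser rule's margin of 2.0 kcal/mol. Worked with the class's median, 15.3 kcal/mol less 14.3 kcal/mol comes to 1.0 kcal/mol, 0.3 kcal/mol from the computed 0.7 kcal/mol, inside the class's margin of 1.4 kcal/mol; on this step the class's rule is the closer of the two. With the geometries unchanged, a better level, ωB97M-V/def2-TZVP, gives this step an electronic reaction energy of +9.7 kcal/mol. In free energy that makes -4.9 kcal/mol, which is downhill, not uphill.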